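Question: for the step `[H]/N=[C:5](\N)[N:7](N)/[C:6](C)=[N:8]/[H]>>[H]/N=[C:5](\N)[NH:8]/[C:6](C)=[N:7]\N`, what would one forecast from the structures alone for the barrier, for the two changing bond lengths and for the position of the transition state, and what does the calculation give?

The forecaster pictured the step as a shift of the amidine carbon C5 from one nitrogen to the other across the unit made of N7, C6 and N8. To the forecaster, such a shift should be costly. It reasoned that the migrating carbon would have to take on an extra neighbour while bridging the two nitrogens. It reasoned further that the pi systems at C5 and at C6 would be twisted out of conjugation, and that the small ring would force acute angles at the nitrogens. The forecaster thought that the nitrogen groups on C5 would help that carbon to share positive charge, and that the amino group on N7 would make N7 easier to detach. It concluded that these helps should soften the cost and that the climb would nonetheless be large. The forecaster judged reactant and product to be of like kind and like stability, and it inferred that the transition state should be nearly symmetric and central. Both changing bonds were expected to be equally stretched beyond an ordinary single bond between carbon and nitrogen.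

What the drawn structures show can be said plainly. In the reactant `[H]/N=[C:5](\N)[N:7](N)/[C:6](C)=[N:8]/[H]` the carbon C5 is bonded to N7, which bears an amino group, and C6 is drawn with a double bond to N8. In the product `[H]/N=[C:5](\N)[NH:8]/[C:6](C)=[N:7]\N` the carbon C5 is bonded to N8. Between the two pictures C5-N8 forms and N7-C5 breaks. N7-C6 rises to a double bond, and C6-N8 drops to a single bond. The reacting atoms C5, N7, C6 and N8 form a ring of four atoms at the transition state.

The energies are electronic energies at B3LYP-D3/TZVP in the gas phase, each side as the set optimised it: the energies and the saddle point come from the RGD1 data set, which assigned the saddle point to this reaction with a trained classifier and reports no path followed from it at a DFT level. Ours are the bond orders (Wiberg, IAO basis) and the IAO charges, at B3LYP-D3(BJ)/def2-SVP on the set's geometries.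

For the geometry, the calculation gives 1.71 Å for C5-N8 and 1.78 Å for N7-C5 at the transition state. The bond orders that go with these lengths are a bond order of 0.61 for C5-N8 and a bond order of 0.52 for N7-C5. On how far each has come: C5-N8 has made 53% of its change in bond order, and N7-C5 has made 51% of its change in bond order. The two other ring bonds show a bond order of 1.34 for N7-C6 and a bond order of 1.50 for C6-N8. The charges give C5 with a charge of 0.38 e, N7 with a charge of -0.21 e and N8 with a charge of -0.35 e.

For the energies, the calculation gives a barrier above the reactant that comes to 46.0 kcal/mol. Beside it stands a reaction energy that comes to -7.2 kcal/mol. At this level the product lies lower, relative to the reactant, than the forecaster's guess of like stability would put it. The way back has a 53.2 kcal/mol reverse barrier above the product.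

Now the verdicts, item by item. On the forming bond: the blind forecast of 2.00 Å for C5-N8 at the transition state was 0.29 Å too long. On the breaking bond: the forecast of 2.00 Å for N7-C5 was 0.22 Å too long. On the position of the saddle point: the blind forecast that the transition state would be central holds: the saddle point is central. On the height of the climb: the blind forecast of 38.0 kcal/mol for the barrier was 8.0 kcal/mol too low.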